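The groups at the reacting atoms can be read off the reaction as drawn: `N#C[C:3]1=[C:4](C#N)[C@@:10]2(c3ccco3)[CH:11]=[CH:1][C@@H:2]1[CH2:5][CH2:9]2>>N#C[c:3]1[c:4](C#N)[c:10](-c2ccco2)[cH:11][cH:1][cH:2]1.[CH2:5]=[CH2:9]`.

As drawn, from left to right, this step is a retro-Diels-Alder loss of an alkene from a bicyclooctadiene to an arene.

What sits on the reacting atoms? C3 and C4 are joined by a double bond, and each bears a cyano group. C10 is a bridgehead without hydrogen: it carries a furan ring, attached through the ring carbon next to the oxygen. C2, the other bridgehead, bears one hydrogen. C11 and C1 form the other double bond and bear one hydrogen each. C5 and C9 are methylene carbons with no further group.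

How is the reactant built? Three bridges of two carbons link C2 and C10. One bridge is C3 and C4, with C3 on C2 and C4 on C10. Another is C1 and C11, with C1 on C2 and C11 on C10. The saturated bridge is C5 and C9, with C5 on C2 and C9 on C10.

Which bonds break? Two single bonds break, C10-C9 and C2-C5, and these are the two links of the saturated bridge to the bridgeheads. C5-C9 rises to a double bond.

What changes in the remaining ring? C10-C4, C10-C11, C3-C2 and C2-C1 gain double-bond character. C4-C3 and C1-C11, drawn double in the reactant, are ring bonds of the arene in the product.

What is new in the products? A benzene ring now carries the cyano groups on the neighbouring atoms C3 and C4, the furan ring on C10, and hydrogen on C11, C1 and C2. Beside it stands ethene, with C5 and C9 as its two methylene ends.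

On geometries from B3LYP-D3(BJ)/def2-SVP throughout: electronic energies in the gas phase, with barriers from the reactant at its lowest located minimum.

30.1 kcal/mol at M06-2X/def2-TZVP, 34.0 kcal/mol at ωB97M-V/def2-TZVP: this step's barrier moves by +3.9 kcal/mol between the two.

The 112 steps of its class computed alike show +3.2 kcal/mol in the median for that change, eight of ten between +2.9 kcal/mol and +3.5 kcal/mol: this step lies over the upper end of that span.

What to allow for on a next step of this class computed alike: 0.3 kcal/mol around the barrier at M06-2X/def2-TZVP with the class's median added, as in eight of ten or more of these steps.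

On this step itself 30.1 kcal/mol with the median added gives 33.3 kcal/mol, 0.7 kcal/mol from the 34.0 kcal/mol at ωB97M-V/def2-TZVP: outside that allowance; taken as it is, the barrier at M06-2X/def2-TZVP misses that at ωB97M-V/def2-TZVP by 3.9 kcal/mol; this step is itself among the 112 steps counted.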